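`CC(=O)/[CH:5]=[N+:2](/C)[O-:1].CCO[C:7]#[CH:6]>>CCO[C:7]1=[CH:6][O:1][N:2](C)[C@@H:5]1C(C)=O`

`C=C/[CH:5]=[N+:2](/C)[O-:1].CCO[C:7]#[CH:6]>>C=C[C@H:5]1[N:2](C)[O:1][CH:6]=[C:7]1OCC`

As drawn, from left to right, either reaction is a 1,3-dipolar cycloaddition of a nitrone to an alkyne.

Both the acetyl member and the vinyl member take the same alkyne: an ethyl ether of acetylene, with the ethoxy group on C7 and a hydrogen on the terminal C6. Both also share the nitrone core, in which C5 is double-bonded to a positively charged N2 that carries a methyl group and the negatively charged O1. In each reaction two bonds form: C5-C7 and O1-C6. No bond breaks as drawn. C5-N2 drops to a single bond, and C7-C6 drops to a double bond. The one thing changed is the group on C5. The acetyl member has an acetyl group there, attached through its carbonyl carbon; the vinyl member has a vinyl group, attached through one alkene carbon. That group sits directly on an atom that gains a bond. Each product is a ring of five atoms, running O1, N2, C5, C7, C6, with a double bond between C7 and C6 and the ethoxy group on C7. N2 keeps its methyl group and is neutral in the product. C5 is a tetrahedral stereocentre holding one hydrogen and the intact acetyl or vinyl group.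

All barriers here are electronic energies in the gas phase; which barrier is the lower is said only for gaps over 1.0 kcal/mol; either member's barrier starts from the separated molecules; both levels use one set of geometries, optimised at B3LYP-D3(BJ)/def2-SVP.

The barriers at B3LYP/def2-SVP are 17.8 kcal/mol for the acetyl member and 19.0 kcal/mol for the vinyl member, a gap of 1.2 kcal/mol with the acetyl member as the lower.

The acetyl member comes to a barrier of 9.5 kcal/mol at B3LYP-D3(BJ)/def2-SVP, the vinyl member to one of 11.5 kcal/mol: the two lie 2.0 kcal/mol apart, and the acetyl member has the lower barrier.

Set against B3LYP/def2-SVP, B3LYP-D3(BJ)/def2-SVP moves the acetyl member's barrier by -8.3 kcal/mol and the vinyl member's by -7.5 kcal/mol: the gap (the vinyl member's barrier less the acetyl member's) goes from +1.2 kcal/mol to +2.0 kcal/mol and so moves by 0.8 kcal/mol.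

Taking the counted pairs of the class together, 334 pairs of 339 reactions, the same change of level moves a barrier by 7.4 kcal/mol in the median and a pair's gap by 0.6 kcal/mol, sizes without sign; eight of ten gaps move by 1.1 kcal/mol or less; the order that is called at B3LYP/def2-SVP, in 221 pairs, stands at B3LYP-D3(BJ)/def2-SVP in 190, is turned round in 2 and is too close to call in 29; this pair is one of those counted.

With a further pair of the class in view, take the gap at B3LYP/def2-SVP as the estimate of the gap at B3LYP-D3(BJ)/def2-SVP, usually to within 1.1 kcal/mol; against a gap's 0.6 kcal/mol, a barrier's own median move is 7.4 kcal/mol: twice as much or more; what is counted is what the change of level does to a pair's gap, not the error of either level.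

The gap of this pair moves by 0.8 kcal/mol, which lies within the 1.1 kcal/mol that covers eight cases of ten; the order of the two holds, with the acetyl member the lower at B3LYP/def2-SVP as at B3LYP-D3(BJ)/def2-SVP.

How often such an estimate holds was counted on some computed cases of the class; for further cases it may hold less often.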